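`C[c:11]1[n:9][n:6][cH:4][n:10][n:7]1.O=[N+]([O-])[CH:5]=[CH2:1]>>C[C@:11]12[N:9]=[N:6][C@H:4]([N:10]=[N:7]1)[CH2:1][C@@H:5]2[N+](=O)[O-]`

`C[c:11]1[n:9][n:6][cH:4][n:10][n:7]1.[CH2:5]=[CH2:1]>>C[C@@:11]12[N:9]=[N:6][C@@H:4]([N:10]=[N:7]1)[CH2:1][CH2:5]2`

Taken from left to right as drawn, each of the two reactions is a Diels-Alder reaction of an azine with an alkene or allene.

The single change between the two reactions is the group on C5: the nitro member carries a nitro group there, the hydrogen member a hydrogen atom. Two molecules stand on the left-hand side of each reaction. One is the same in both members, a six-membered azine ring of C11, N9, N6, C4, N10 and N7, with four ring nitrogen atoms and a methyl group on C11. The other is an alkene with its double bond between C5 and C1: nitroethene in the nitro member, ethene in the hydrogen member. One molecule stands on the right-hand side, a bicycle with C11 and C4 as bridgeheads, joined by three bridges of two atoms each: N9-N6, N7-N10 and C5-C1. In both members, two bonds form, C11-C5 and C4-C1. C5-C1 drops to a single bond. C11-N9, C11-N7, N6-C4 and N10-C4 each drop to a single bond. N9-N6 and N7-N10 each rise to a double bond. Every pair of atoms bonded on the left-hand side stays bonded on the right-hand side. On both sides, the nitro group stands directly on C5, an atom whose bonds change, and C5 is bonded to C1 on the left-hand side and to both C1 and C11 on the right-hand side. The hydrogen atom of the hydrogen member holds that same place.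

Either member's reaction energy is a difference between the separate, relaxed molecules of the two sides: right-hand side less left-hand side; reactants and products keep the structures optimised at B3LYP-D3(BJ)/def2-SVP, at whichever level their energy is computed; only the level changes; the reaction energies stay electronic and in the gas phase; two reaction energies within 1.0 kcal/mol of each other are too close to call; otherwise the more negative one is named as the lower.

For the reaction energy at M06-2X/def2-TZVP the calculation returns -21.4 kcal/mol for the nitro member and -26.1 kcal/mol for the hydrogen member; the two differ by 4.7 kcal/mol, with the hydrogen member the lower.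

At ωB97M-V/def2-TZVP the reaction energy of the nitro member is -23.8 kcal/mol and that of the hydrogen member -27.8 kcal/mol; the hydrogen member's reaction energy is the lower of the two, by 4.0 kcal/mol.

Subtracting the nitro member's reaction energy from the hydrogen member's gives the energy of a formal exchange: the hydrogen member's reaction forwards, the nitro member's backwards.

From M06-2X/def2-TZVP to ωB97M-V/def2-TZVP, -2.4 kcal/mol is the shift of the nitro member's reaction energy and -1.7 kcal/mol that of the hydrogen member's; the difference was -4.7 kcal/mol and becomes -4.0 kcal/mol: a change of 0.7 kcal/mol.

The count for this class covers 319 pairs built from 277 reactions: one reaction energy shifts by 2.9 kcal/mol and a pair's difference by 0.3 kcal/mol (median sizes); in eight pairs out of ten the difference changes by 0.7 kcal/mol at most; a lower member is named at M06-2X/def2-TZVP in 234 pairs; at ωB97M-V/def2-TZVP that member stays lower in 206, gives way in none, and the call is too close in 28; this pair is one of the pairs counted for the class.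

If a pair is a new one of this class, take the difference as it stands at M06-2X/def2-TZVP and use that value at ωB97M-V/def2-TZVP: eight pairs out of ten stay within 0.7 kcal/mol; the ranking is kept in 206 of 234 ranked pairs; one reaction energy alone shifts by 2.9 kcal/mol in the median, at least double the 0.3 kcal/mol of a difference; agreement between the two settings is counted; the accuracy of either level is a separate matter.

This pair: a change of 0.7 kcal/mol in the difference, within the 0.7 kcal/mol that covers eight pairs in ten; the ranking is the same both times: the hydrogen member lies lower at M06-2X/def2-TZVP and at ωB97M-V/def2-TZVP.

How often such an estimate holds was counted on some computed cases of the class; for further cases it may hold less often.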